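The forecaster saw the two drawn structures, the list of changing bonds and the question asked; no energy, length or bond order of the calculation was available to it. The reactant is `C=[C:1]([CH:6]=O)/[CH:5]=[CH:2]\O`. Here C1 carries a terminal methylene group, the formyl carbon C6 and the vinyl unit made of C5 and C2, and C2 bears the hydroxyl group. The product is `C=[C:1]=[CH:5][C@H:2](O)[CH:6]=O`. In it C6 stands on C2, which has become a tetrahedral carbon with hydroxyl and formyl groups, and C1 is now the middle carbon of an allene. As drawn, C1-C6 breaks and C6-C2 forms. C1-C5 rises to a double bond, and C2-C5 drops to a single bond. The reacting atoms C1, C5, C2 and C6 form a ring of four atoms at the transition state.

The forecaster reasoned that the formyl carbon would have to bridge the two ends of a three-carbon unit in a geometrically awkward arrangement. It thought that the carbonyl group and the hydroxyl group on C2 could lend some help, but it judged that this help would leave the cost of the four-centre bridge in place. The forecaster concluded that a shift of an acyl group with no anion to push it should be slow thermally, so it expected a high barrier. For the geometry the forecaster pictured a bridge close to symmetric. The forming bond was expected to be slightly the longer of the two, because the forecaster thought that the making of the allene and the pyramidalisation of C2 would trail the loosening of the old bond. The exchange of bond order was expected to stand midway, so the forecaster assumed a central transition state.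

The geometry comes before the energy. In the reactant the optimised structure has C1-C6 at 1.48 Å at the reactant end of the path, and at the saddle point the same contact appears as C1-C6 at 1.88 Å at the transition state. The forecast of 2.05 Å for C1-C6 came out 0.17 Å too long. The new bond ends as C6-C2 at 1.52 Å at the product end of the path, and on the way there the calculation finds C6-C2 at 1.88 Å at the transition state. For this second distance, the forecast of 2.15 Å for C6-C2 came out 0.27 Å too long. The saddle point has a single imaginary frequency of 907i cm-1, and within that mode C1-C6 makes up 54% of the stretching of the two forming and breaking bonds in the imaginary mode.

How far the exchange has come is a matter of bond orders; charges are IAO charges and bond orders are Wiberg bond orders in the IAO basis, at B3LYP-D3(BJ)/def2-SVP. The bridge shows a C6-C2 bond order of 0.54 at the transition state and a C1-C6 bond order of 0.51. Expressed as progress, the two forming and breaking bonds have made 54% of their change in bond order on average. On the position along the path, the blind forecast that the transition state would be central holds: the saddle point is central.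

The energy remains, and a convention is needed for it: barriers are counted from the minimum at the reactant end of the path; unless something else is named they are given in electronic energy, in the gas phase, at M06-2X/def2-TZVP//B3LYP-D3(BJ)/def2-SVP. The two minima are separated by a reaction energy in electronic energy between the minima at the two ends of the path at M06-2X/def2-TZVP//B3LYP-D3(BJ)/def2-SVP in the gas phase that comes to 23.8 kcal/mol. Passing through the four-membered bridge costs a barrier of 82.7 kcal/mol in electronic energy above the minimum at the reactant end of the path at M06-2X/def2-TZVP//B3LYP-D3(BJ)/def2-SVP in the gas phase. The blind forecast of 44.0 kcal/mol for the barrier in electronic energy above the minimum at the reactant end of the path at M06-2X/def2-TZVP//B3LYP-D3(BJ)/def2-SVP in the gas phase came out 38.7 kcal/mol too low.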